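`CC(C)(C)[N:7]=[N+:3]=[N-:5].C/[CH:6]=[CH:1]\C=O`

The ring in which the bonds change has five atoms: N7, N3 and N5 of an azide, and C6 and C1 of the alkene `C/[CH:6]=[CH:1]\C=O`. The tert-butyl member is drawn as `CC(C)(C)[N:7]=[N+:3]=[N-:5].C/[CH:6]=[CH:1]\C=O>>CC(C)(C)[N:7]1[N:3]=[N:5][C@H:6](C)[C@@H:1]1C=O`, the 4-methoxyphenyl member as `COc1ccc([N:7]=[N+:3]=[N-:5])cc1.C/[CH:6]=[CH:1]\C=O>>COc1ccc([N:7]2[N:3]=[N:5][C@@H:6](C)[C@H:1]2C=O)cc1`. In both, N7-C1 forms at the carbon that carries the carbonyl group, and N5-C6 forms at the carbon that carries the methyl group. N7-N3 and C1-C6 each drop to a single bond, and the drawn product is a five-membered ring with a double bond between N3 and N5.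

One thing differs between the two reactions: the group on N7. In one member N7 carries a tert-butyl group, a carbon with three methyl groups; in the other it carries a benzene ring with a methoxy group at the position opposite N7. The varied group sits directly on an atom of the reacting ring, and N7 gains a bond in this step. The alkene is the same in both. What does the exchange do to the barrier? Does it reach the bond that N7 makes, and does it reach N5-C6 at the other end of the azide?

The setting, unless another is named: electronic energy, ωB97M-V/def2-TZVP//B3LYP-D3(BJ)/def2-SVP, the gas phase, with a barrier measured from the separated molecules. In the calculation, from the tert-butyl member to the 4-methoxyphenyl member the barrier in electronic energy above the separated molecules at ωB97M-V/def2-TZVP//B3LYP-D3(BJ)/def2-SVP in the gas phase goes down by 1.1 kcal/mol, from 19.2 kcal/mol to 18.1 kcal/mol.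

Both transition states have the carbonyl group on C1 s-trans, with its oxygen on the side of its bond to C1 away from the double bond C1-C6. Bond orders are Wiberg bond orders in the IAO basis, at B3LYP-D3(BJ)/def2-SVP. The bond to take up next is N7-C1, at the atom that bears the varied group, and then N5-C6. How far has each come in the two members, and how evenly do they change? The two members are about the same in the mean share of their change in bond order that the two forming bonds have made, the share of its change in bond order that N7-C1 has made, the share of its change in bond order that N5-C6 has made and the synchronicity, all at the transition state. Which of the two new bonds has come further in the 4-methoxyphenyl member? Here at the transition state of the 4-methoxyphenyl member, N5-C6 is further along than N7-C1. Where on the path do these saddle points stand? Along the reaction coordinate, the transition state is early in both members.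

And where does the step end, once the ring has closed? As computed, the reaction energy in electronic energy between the separate, relaxed molecules of the two sides at ωB97M-V/def2-TZVP//B3LYP-D3(BJ)/def2-SVP in the gas phase for the tert-butyl member, -28.3 kcal/mol, and that for the 4-methoxyphenyl member, -28.4 kcal/mol, are about the same.

A second pair of barrier values comes from the calculation. The barrier in electronic energy above the separated molecules at B3LYP-D3(BJ)/def2-SVP in the gas phase for the tert-butyl member, 13.5 kcal/mol, and that for the 4-methoxyphenyl member, 12.6 kcal/mol, are about the same.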